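Two bonds have to be made in `CC(=O)[N-:7][N+:1](C)=[CH2:5].CN(C)C(=O)[C:2]#[CH:8]>>CC(=O)[N:7]1[N:1](C)[CH2:5][CH:8]=[C:2]1C(=O)N(C)C`: C5-C8 forms between the two molecules, N7-C2 forms between them as well, and none is drawn as breaking. In the same step C5-N1 drops to a single bond, and C8-C2 drops from a triple to a double bond. One molecule has a chain of three reacting-core atoms, C5, N1 and N7. C5 is a methylene end, doubly bonded to N1, which bears a methyl group and a formal positive charge. N7 bears a formal negative charge and an acetyl group. The other molecule is an alkyne: C8 is its end with one hydrogen, and C2 carries the dimethylamide group. N7 and C2, the partners of one new bond, each have a carbonyl carbon directly attached; of the partners of the other, C5 bears two hydrogens and C8 one. The product is neutral and contains a new ring of five atoms. In that ring N7 and N1 carry no formal charge, C5 is a saturated methylene, and C8 and C2 are the two ends of the one double bond. This reaction's class has a card (the numbers of one class's reactions, counted together), which rests on 42 reactions of our own computing; each is, as drawn, a 1,3-dipolar cycloaddition of an azomethine imine to an alkyne; all of them pair an azomethine imine with a terminal alkyne; of each the card counts the path that bonds the substituted carbon of the alkyne to the nitrogen end of the dipole. All energies here are electronic, at ωB97M-V/def2-TZVP//B3LYP-D3(BJ)/def2-SVP in the gas phase, and a barrier is measured from the separated molecules. The card's median barrier is 9.9 kcal/mol, and eight of ten of its barriers lie between 4.4 kcal/mol and 13.3 kcal/mol. Estimating each member by the median of all the others gives a mean absolute error of 2.7 kcal/mol, and 43% of the members come out within two kcal/mol. The other members' median gives this reaction 10.0 kcal/mol. Computed, this reaction's barrier comes to 7.8 kcal/mol. Against the card's middle eight tenths this barrier lies inside the span. At 2.2 kcal/mol too high, the estimate's miss is about as large as the card's mean error of 2.7 kcal/mol. At the saddle point, in eight of ten of the card's reactions C5-C8 measures between 2.05 Å and 2.28 Å; the card's estimate is 2.15 Å, the calculated length 2.16 Å; in eight of ten of the card's reactions N7-C2 measures between 2.39 Å and 2.62 Å; the card's estimate is 2.50 Å, the calculated length 2.47 Å.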